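Let us begin with the drawing, and you read it with me: `Cl/[CH:4]=[CH:8]/[CH:2]=[CH2:1].N#C[C:7](C#N)=[CH2:6]>>N#C[C:7]1(C#N)[CH2:1][CH:2]=[CH:8][C@@H:4](Cl)[CH2:6]1`. Which groups sit on the reacting atoms? C4 carries a chlorine atom, C7 carries two cyano groups, and C6 is a plain methylene end. C1 is a methylene end as well, at the far terminus of the diene. Now the second member: `C/[CH:4]=[CH:8]/[CH:2]=[CH2:1].N#C[C:7](C#N)=[CH2:6]>>C[C@H:4]1[CH:8]=[CH:2][CH2:1][C:7](C#N)(C#N)[CH2:6]1`. What has changed? A methyl group stands on C4 where the chlorine atom stood, and every other atom stays as drawn.

Which bonds must form? C1-C7 and C4-C6 are the new bonds in both members. They close a ring of six atoms: C7, C1, C2, C8, C4 and C6. Read on through the drawing, and you see C2-C8 rise to a double bond, while C1-C2, C8-C4 and C7-C6 each drop to a single bond. So the group that varies sits directly on an atom that gains a bond.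

What would you expect from the structures alone? The forecaster reasoned that the two cyano groups make the alkene strongly electron-poor. It reasoned that the barrier should then depend on how electron-rich the diene is. A methyl group on C4 would donate electrons and raise the occupied frontier orbital of the diene. A chlorine atom on C4 would withdraw electrons, and its weak lone-pair donation should only partly offset that. The forecaster expected the methyl member to have the lower barrier and the chloro member a somewhat higher one. It guessed a definite size for the gap as well.

Unless something else is named, an energy here is an electronic energy at ωB97M-V/def2-TZVP on geometries from B3LYP-D3(BJ)/def2-SVP in the gas phase and a barrier is counted from the separated molecules. On the order of the two members: the blind forecast that the methyl member would have the lower barrier holds: the barrier in electronic energy above the separated molecules at ωB97M-V/def2-TZVP//B3LYP-D3(BJ)/def2-SVP in the gas phase for the methyl member, 13.9 kcal/mol, is lower than that for the chloro member, 15.7 kcal/mol. The blind forecast of 2.5 kcal/mol for the gap by which the methyl member would lie below the other, both barriers taken in electronic energy above the separated molecules at ωB97M-V/def2-TZVP//B3LYP-D3(BJ)/def2-SVP in the gas phase, came out 0.7 kcal/mol too large, which counts as a hit.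

What does the swap of groups on C4 do to the barrier? In the calculation, the barrier in electronic energy above the separated molecules at ωB97M-V/def2-TZVP//B3LYP-D3(BJ)/def2-SVP in the gas phase of the chloro member lies 1.8 kcal/mol above that of the methyl member.

Now open the transition states, and take the bonds one at a time. The group stands on C4. The bond to ask about is therefore C4-C6, and then C1-C7. The bond orders are of Wiberg's kind, in the IAO basis, at B3LYP-D3(BJ)/def2-SVP. Start with the chlorine atom in place: C4-C6 is further along than C1-C7 at the transition state of the chloro member. Ask again with the methyl group in its seat, and you find that C4-C6 is further along than C1-C7 at the transition state of the methyl member.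

How do the two members compare, bond by bond? The two members are about the same in the mean share of their change in bond order that the two forming bonds have made, the share of its change in bond order that C1-C7 has made, the share of its change in bond order that C4-C6 has made and the synchronicity, all at the transition state. And where on the path does the saddle point sit? The transition state is early in both members.

Where does the step end? The reaction energy in electronic energy between the separate, relaxed molecules of the two sides at ωB97M-V/def2-TZVP//B3LYP-D3(BJ)/def2-SVP in the gas phase for the methyl member, -46.4 kcal/mol, and that for the chloro member, -46.4 kcal/mol, are about the same.

Finally, take a second pair of barrier values and judge them for yourself: the barrier in electronic energy above the separated molecules at B3LYP-D3(BJ)/def2-SVP in the gas phase for the chloro member, 9.2 kcal/mol, is higher than that for the methyl member, 7.8 kcal/mol.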